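Notes on `C[N:8](C)[CH2:4][C:3](C)(C)[O:1]N>>C[N:8](C)[C:3](C)(C)[CH2:4][O:1]N`: make C3-N8 and C4-O1, break C3-O1 and C4-N8. In this step a carbon-nitrogen bond forms, a carbon-oxygen bond forms, a carbon-nitrogen bond breaks and a carbon-oxygen bond breaks; the steps of its class, steps that start from one molecule, taken from two public data sets and computed anew, all share this pattern of bonds between the same elements. The sorting looks at the changing bonds and at which of them share an atom, at nothing beyond in the molecule; the members hold up to 9 non-hydrogen atoms. The reactant is a single open-chain molecule, neutral, with no formal charge on any atom. Its backbone is the pair C3 and C4, joined to each other, with a heteroatom on each. C4 is a methylene carbon: two hydrogens, plus N8. N8 is an amine nitrogen bearing two methyl groups, and C4 is its third neighbour. C3 has no hydrogen at all: it bears two methyl groups, plus O1. O1 has a second neighbour, an unlabelled nitrogen with two hydrogens. The four reacting atoms are C3, C4, O1 and N8, and at the saddle point they form a ring of four atoms. The product has the two heteroatoms exchanged between the carbons: the new bond C3-N8 puts the dimethylamino group on the carbon with the two methyl groups, and the new bond C4-O1 puts the oxygen, with its amino group, on the methylene carbon. The two barriers are taken from the minimum at the reactant end of the path; one level serves throughout, B3LYP-D3(BJ)/def2-SVP in the gas phase, for geometries and harmonic frequencies too; in this class one molecule passes through the saddle point. At absolute zero the vibrations still hold energy, the zero-point energy; its change up to the saddle point corrects the electronic barrier. This step has an electronic barrier of 81.2 kcal/mol; with zero-point energy it stands at 77.7 kcal/mol: a correction of -3.5 kcal/mol. Over 104 counted steps of the class: a median correction of -4.0 kcal/mol, -4.6 kcal/mol to -2.8 kcal/mol for four in five; this step's correction lies inside that range. With 4.0 kcal/mol taken off, the electronic barrier met the barrier with zero-point energy within 1.2 kcal/mol in at least four of five counted steps; the same serves for a further step of the class. 81.2 kcal/mol less 4.0 kcal/mol leaves 77.2 kcal/mol; computed: 77.7 kcal/mol; the gap, 0.5 kcal/mol, lies inside the margin.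

How often such an estimate holds was counted on some computed cases of the class; for further cases it may hold less often.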